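By the labels in `COC(=O)[C:1]1=[CH:4]C[CH:9]=[CH:6]1.C[N:5]=[CH2:7]>>COC(=O)[C:1]1=[CH:6][C@@H:9]2C[C@H:4]1[N:5](C)[CH2:7]2`, the bonds to make are C9-C7 and C4-N5, and each of the double bonds C1-C4, C9-C6 and C7-N5 drops to a single bond. As drawn, from left to right, this step is a hetero-Diels-Alder reaction of a diene with a heterodienophile. The diene is `COC(=O)[C:1]1=[CH:4]C[CH:9]=[CH:6]1`, a five-membered carbon ring whose two double bonds, C1-C4 and C9-C6, are joined through the single bond C6-C1. C4 and C9 are the two ends of the diene, and on the other side of the ring they are linked by an unlabelled methylene group. C1 and C6 are its two inner carbons. C1 bears a methyl ester, while C4, C6 and C9 each bear one hydrogen. The ester therefore stands on an inner carbon, directly bonded to the end C4. The heterodienophile is `[CH2:7]=[N:5]C`, an imine: N5 bears a methyl group, C7 is a methylene end, and the two are joined by a double bond. The nitrogen end of the imine goes to C4, the diene end beside the ester-bearing carbon, and the methylene end C7 goes to the other diene end, C9. C6-C1 rises to a double bond. The product is `COC(=O)[C:1]1=[CH:6][C@@H:9]2C[C@H:4]1[N:5](C)[CH2:7]2`, a bicycle with a new six-membered ring made of C4, C1, C6, C9, C7 and N5, bridged between C4 and C9 by the methylene group of the old ring. C4 and C9 are now bridgeheads and the two stereocentres as drawn, each with its one hydrogen: C4 bears N5 and C9 bears C7. N5 is a tertiary amine nitrogen carrying its methyl group, and the ester stands on the alkene carbon C1. On geometries from B3LYP-D3(BJ)/def2-SVP throughout: electronic energies in the gas phase, with barriers from the separated molecules. This step's barrier reads 20.9 kcal/mol at B3LYP/def2-SVP and 12.3 kcal/mol at B3LYP-D3(BJ)/def2-SVP, a move by -8.6 kcal/mol. In its class, 638 steps computed alike, the same change comes to -7.2 kcal/mol in the median and to between -8.9 kcal/mol and -6.0 kcal/mol in eight of ten: this step lies inside that span. In eight of ten or more of these steps the class's median, added to the barrier at B3LYP/def2-SVP, gave the barrier at B3LYP-D3(BJ)/def2-SVP to within 1.7 kcal/mol: on a next step of the class computed alike allow for that much. For this step too the sum came within the allowance: 13.7 kcal/mol, 1.4 kcal/mol from its barrier at B3LYP-D3(BJ)/def2-SVP.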